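What bonds change when methylketene meets carbamic acid, and what do two levels of theory give for the barrier of this step? In `C[CH:6]=[C:1]=O.N[C:7](O)=[O:4]>>C[CH:6]1[O:4][C:7](N)(O)[C:1]1=O`, C6 of the ketene carries a methyl group and one hydrogen, and C7 of the acid carries an amino group and a hydroxyl group. A carbon-carbon bond forms, a carbon-oxygen bond forms, a carbon-carbon double bond becomes a single bond and a carbon-oxygen double bond becomes a single bond: this step and the other members of its class, steps that start from two molecules, taken from a public data set and computed anew, share this pattern of bonds. In the steps of one class the same bonds change and the same ones share an atom; the members have at most 10 non-hydrogen atoms. The first molecule, `C[CH:6]=[C:1]=O`, is methylketene, a chain in which C6 is double-bonded to C1 and C1 is double-bonded to its oxygen. The second, `N[C:7](O)=[O:4]`, is carbamic acid, whose one carbonyl bond lies between C7 and O4. Two new bonds join the molecules: C1-C7 forms between the central ketene carbon and the acid carbon, and C6-O4 forms between the methyl-bearing ketene carbon and the carbonyl oxygen. C6-C1 drops to a single bond, and C7-O4 drops to a single bond. The product `C[CH:6]1[O:4][C:7](N)(O)[C:1]1=O` is new in its four-membered ring of C1, C7, O4 and C6, with a ring ketone at C1, a saturated C7 bearing the amino and hydroxyl groups, and C6 bearing the methyl group and O4. Counted from the separated molecules: electronic energies, gas phase, geometries from B3LYP-D3(BJ)/def2-SVP throughout. +4.4 kcal/mol: by so much this step's barrier moves from B3LYP-D3(BJ)/def2-SVP, 76.5 kcal/mol, to ωB97M-V/def2-TZVP, 80.9 kcal/mol. Eight of ten of the 193 steps of its class computed alike show a move between -0.5 kcal/mol and +3.1 kcal/mol, with a median of +1.0 kcal/mol: this step lies over the upper end of that span. Here the allowance outweighs the class's median move, +1.0 kcal/mol; for a next step computed alike expect the barrier at ωB97M-V/def2-TZVP within 2.1 kcal/mol of its barrier at B3LYP-D3(BJ)/def2-SVP plus the class's median: it held in eight of ten or more of these steps. If nothing is added, this step's barrier at B3LYP-D3(BJ)/def2-SVP is 4.4 kcal/mol off the one at ωB97M-V/def2-TZVP; once the median is added the distance is 3.4 kcal/mol (the sum: 77.5 kcal/mol): outside the allowance. This step is one of the 193 steps counted.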